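`c1cc(/[CH:7]=[CH:1]\[O:4][CH2:2][C:3]#[CH:6])co1`

A furan ring sits on C7, and C7 is joined by a double bond to C1. C1 carries O4, and O4 is bonded to the methylene carbon C2. C2 stands next to the alkyne, whose inner carbon is C3 and whose terminal carbon, still bearing its hydrogen, is C6. The reaction as drawn is `c1cc(/[CH:7]=[CH:1]\[O:4][CH2:2][C:3]#[CH:6])co1>>c1cc([C@H:7]([CH:6]=[C:3]=[CH2:2])[CH:1]=[O:4])co1`. Across the arrow, C7-C6 forms and O4-C2 breaks. C7-C1 drops to a single bond and C1-O4 rises to a double bond, which places an aldehyde at C1, while C6, C3 and C2 make up an allene in the drawn product.

As drawn, from left to right, this step is a propargyl Claisen-type [3,3]-sigmatropic rearrangement to an allene.

From the structures one would expect one cyclic transition state and no intermediate, so the path should run in one stage. The forecaster reasoned that the furan ring on C7 should lower the barrier by delocalizing the character that would build at C7 as the new bond forms. It also expected the alkyne terminus at C6 to be a poorer partner than an alkene, and that would push the barrier back up. The forecaster concluded that these two effects would balance in a single estimate for the barrier. It expected O4-C2 to break ahead of the forming C7-C6, since the oxygen should stabilize the emerging fragment. The forecaster judged that the transition state should be central, since the reorganization would be distributed across both partial bonds.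

The path can now be followed from the reactant end. Throughout, the bond orders are of Wiberg's kind, in the IAO basis and the charges are IAO charges. For the energies, barriers are counted from the minimum at the reactant end of the path; unless something else is named they are given in electronic energy, in the gas phase, at B3LYP-D3(BJ)/def2-SVP. Looking at C7-C6 and O4-C2, at 24% of the stretch of the path in which the bonds change the electronic energy at B3LYP-D3(BJ)/def2-SVP in the gas phase is 25.1 kcal/mol above the minimum at the reactant end of the path, with C7-C6 at 2.53 Å (bond order 0.12), O4-C2 at 1.76 Å (0.63).

Where does the transition state lie? The transition state lies at 37% of the stretch of the path in which the bonds change. The blind forecast that the transition state would be central does not hold: judged by how far the bond changes have come, the transition state is early.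

How high is the barrier? The calculation finds a 33.7 kcal/mol barrier in electronic energy above the minimum at the reactant end of the path at ωB97M-V/def2-TZVP//B3LYP-D3(BJ)/def2-SVP in the gas phase. The path's own profile has a 27.6 kcal/mol barrier in electronic energy above the minimum at the reactant end of the path at B3LYP-D3(BJ)/def2-SVP in the gas phase. The blind forecast of 29.0 kcal/mol for the barrier in electronic energy above the minimum at the reactant end of the path at B3LYP-D3(BJ)/def2-SVP in the gas phase was 1.4 kcal/mol too high, which counts as a hit. As to the shape of the path, the blind forecast that the path would run in one stage holds: the path has a single stage.

Do the two bonds change together or one after the other? O4-C2 is half changed at 34% of the stretch of the path in which the bonds change, while C7-C6 is half changed at 59% of that stretch. On the sequence, the blind forecast that O4-C2 would change before C7-C6 along the path holds: along the path O4-C2 changes before C7-C6.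

Returning to C7-C6 and O4-C2, at 100% of the stretch of the path in which the bonds change the electronic energy at B3LYP-D3(BJ)/def2-SVP in the gas phase is 4.2 kcal/mol below the minimum at the reactant end of the path, with C7-C6 at 1.60 Å (bond order 0.89), O4-C2 at 2.50 Å (0.03). At 100% of that stretch the path is not yet at its end: the energy there lies 13.8 kcal/mol above the minimum at the product end of the path. The step shows a reaction energy in electronic energy between the minima at the two ends of the path at B3LYP-D3(BJ)/def2-SVP in the gas phase that comes to -18.0 kcal/mol.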